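`C[C:9]#[N+:7][CH2-:8].FC(F)(F)[C:1]1=[CH:4]CCC1`

What does a methyl group on C9 do to this ring closure, compared with a plain hydrogen in the same spot?

Let us start with what the drawing tells us. The ring partner is `FC(F)(F)[C:1]1=[CH:4]CCC1`: C1 carries the trifluoromethyl group, and its neighbour C4 bears one hydrogen. The other partner is `C[C:9]#[N+:7][CH2-:8]`, where C9 carries the methyl group and is triple-bonded to N7, and N7 is joined to the methylene end, C8. In the second member, this partner becomes `[CH:9]#[N+:7][CH2-:8]`, with a hydrogen on C9 and the rest unchanged. The whole reaction of the methyl member reads `C[C:9]#[N+:7][CH2-:8].FC(F)(F)[C:1]1=[CH:4]CCC1>>C[C:9]1=[N:7][CH2:8][C@H:4]2CCC[C@@:1]12C(F)(F)F`. Two bonds form, C9-C1 and C8-C4, while C1-C4 drops to a single bond and C9-N7 drops from a triple to a double bond. The group we are changing therefore sits directly on an atom that gains a bond, and that bond goes to the carbon holding the trifluoromethyl group.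

From these structures one would expect opposing pulls on the barrier. The forecaster reasoned that a methyl group should push electron density into the dipole and improve its orbital match with the alkene. The forecaster argued that the same group should also settle the positively polarized C9 in the starting ylide and make the dipole less willing to bend. A methyl group on C9 would also have to approach the trifluoromethyl group on C1, while a hydrogen would slip in freely. The forecaster judged that these penalties should outweigh the electronic help. It concluded that the hydrogen member would have the lower barrier, and it guessed a figure for the gap.

Energies are given in electronic energy at ωB97M-V/def2-TZVP//B3LYP-D3(BJ)/def2-SVP in the gas phase and a barrier is counted from the separated molecules, unless something else is named. The blind forecast that the hydrogen member would have the lower barrier does not hold: the barrier in electronic energy above the separated molecules at ωB97M-V/def2-TZVP//B3LYP-D3(BJ)/def2-SVP in the gas phase for the methyl member, 2.5 kcal/mol, is lower than that for the hydrogen member, 5.1 kcal/mol. On the size of the gap, the blind forecast of 2.0 kcal/mol for the gap by which the hydrogen member would lie below the other, both barriers taken in electronic energy above the separated molecules at ωB97M-V/def2-TZVP//B3LYP-D3(BJ)/def2-SVP in the gas phase, came out 4.6 kcal/mol too large. With the methyl group in place on C9, the barrier in electronic energy above the separated molecules at ωB97M-V/def2-TZVP//B3LYP-D3(BJ)/def2-SVP in the gas phase of the methyl member lies 2.6 kcal/mol below that of the hydrogen member.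

Now let us look at each transition state in turn. The charges are IAO charges and the bond orders are of Wiberg's kind, in the IAO basis, at B3LYP-D3(BJ)/def2-SVP. Take the new bond at C9 and its partner at C8 as a pair. C8-C4 and C9-C1 are about equally far along at the transition state of the methyl member, and C8-C4 and C9-C1 are about equally far along at the transition state of the hydrogen member. The transition state is early in both members. Setting the two members side by side, the two members are about the same in the share of its change in bond order that C9-C1 has made, the share of its change in bond order that C8-C4 has made, the charge on C1 and the charge on C4, all at the transition state.

What differs sits on the dipole's two ends. At the carbon that carries the change, the charge on C9 at the transition state of the hydrogen member, -0.11 e, is more negative than that at the transition state of the methyl member, 0.06 e. At the methylene end, the charge on C8 at the transition state of the hydrogen member, -0.23 e, is more positive than that at the transition state of the methyl member, -0.26 e.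

The step ends in `CC1=NC[C@H]2CCC[C@@]12C(F)(F)F` for the methyl member and `FC(F)(F)[C@]12C=NC[C@H]1CCC2` for the hydrogen member. For that overall change, the reaction energy in electronic energy between the separate, relaxed molecules of the two sides at ωB97M-V/def2-TZVP//B3LYP-D3(BJ)/def2-SVP in the gas phase for the methyl member, -80.7 kcal/mol, is lower than that for the hydrogen member, -78.6 kcal/mol. Finally, turning to the level used for the geometries, the barrier in electronic energy above the separated molecules at B3LYP-D3(BJ)/def2-SVP in the gas phase for the methyl member, -1.2 kcal/mol, is lower than that for the hydrogen member, 2.0 kcal/mol.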